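Bonds made and bonds broken, that is where I start, and I write the step out for it: `CO[C:1]([C:9](C)=[CH2:4])=[CH2:6].FC[CH:7]=[O:2]>>CO[C:1]1=[C:9](C)[CH2:4][C@H:7](CF)[O:2][CH2:6]1`. C4-C7 forms. C6-O2 forms. Those are the two new bonds, and the drawing marks no atom pair that comes apart. C7-O2 drops to a single bond. C4-C9 drops to a single bond, and C1-C6 drops to a single bond too. C9-C1 rises to a double bond. I check the ring of the product: C1, C9, C4, C7, O2 and C6, six atoms, with the methoxy group on C1, the methyl group on C9 and the fluoromethyl group on C7.

The step drawn here, read from left to right, is a hetero-Diels-Alder reaction of a diene with a heterodienophile.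

The saddle point has a ring of six reacting atoms and the exo shape. I take its geometry, and those of the minima on both sides, from an optimisation at B3LYP-D3(BJ)/def2-SVP in gas phase. Every other level here is a single point on those same geometries. That leaves me with plain questions. How far does the barrier differ from level to level? Which way does each level shift it, and by how much? What does the reaction energy come to across the same levels?

I need a common footing before any number: energies are given in electronic energy at B3LYP-D3(BJ)/def2-SVP in the gas phase and a barrier is counted from the separated molecules, unless something else is named.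

I go one functional after another, and inside each functional one basis set after the other. I open with one functional on two basis sets. In electronic energy in the gas phase, the change from B3LYP-D3(BJ)/def2-SVP to B3LYP/6-31G(d)//B3LYP-D3(BJ)/def2-SVP raises the barrier, counted from the separated molecules, by 5.2 kcal/mol (this shift includes the effect of dropping the dispersion correction). On the second basis set, in electronic energy in the gas phase, the change from B3LYP-D3(BJ)/def2-SVP to B3LYP/def2-SVP//B3LYP-D3(BJ)/def2-SVP raises the barrier, counted from the separated molecules, by 6.1 kcal/mol. Now the next functional, on one basis set: in electronic energy in the gas phase, the change from B3LYP-D3(BJ)/def2-SVP to M06-2X/6-31G(d)//B3LYP-D3(BJ)/def2-SVP raises the barrier, counted from the separated molecules, by 3.2 kcal/mol. The third functional again comes with two basis sets. In electronic energy in the gas phase, the change from B3LYP-D3(BJ)/def2-SVP to ωB97X-D/6-311+G(d,p)//B3LYP-D3(BJ)/def2-SVP raises the barrier, counted from the separated molecules, by 5.5 kcal/mol. And on its second basis set, in electronic energy in the gas phase, the change from B3LYP-D3(BJ)/def2-SVP to ωB97X-D/def2-TZVP//B3LYP-D3(BJ)/def2-SVP raises the barrier, counted from the separated molecules, by 7.3 kcal/mol.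

With each shift in hand, I write down the barriers themselves, starting from the geometry's own level. On the geometries optimised at B3LYP-D3(BJ)/def2-SVP, the saddle point's and those of the minima on both sides, the barrier in electronic energy above the separated molecules in the gas phase comes to 19.3 kcal/mol at B3LYP-D3(BJ)/def2-SVP, 24.5 kcal/mol at B3LYP/6-31G(d), 25.4 kcal/mol at B3LYP/def2-SVP, 22.5 kcal/mol at M06-2X/6-31G(d), 24.8 kcal/mol at ωB97X-D/6-311+G(d,p) and 26.6 kcal/mol at ωB97X-D/def2-TZVP.

Now the reaction energies, in the same order. The step has a reaction energy that comes to -26.7 kcal/mol in electronic energy between the separate, relaxed molecules of the two sides at B3LYP-D3(BJ)/def2-SVP in the gas phase. Then I read a reaction energy that comes to -21.5 kcal/mol in electronic energy between the separate, relaxed molecules of the two sides at B3LYP/6-31G(d)//B3LYP-D3(BJ)/def2-SVP in the gas phase. I note a reaction energy that comes to -21.4 kcal/mol in electronic energy between the separate, relaxed molecules of the two sides at B3LYP/def2-SVP//B3LYP-D3(BJ)/def2-SVP in the gas phase. Next comes a reaction energy that comes to -32.5 kcal/mol in electronic energy between the separate, relaxed molecules of the two sides at M06-2X/6-31G(d)//B3LYP-D3(BJ)/def2-SVP in the gas phase. I write down a reaction energy that comes to -25.6 kcal/mol in electronic energy between the separate, relaxed molecules of the two sides at ωB97X-D/6-311+G(d,p)//B3LYP-D3(BJ)/def2-SVP in the gas phase. I end on a reaction energy that comes to -24.8 kcal/mol in electronic energy between the separate, relaxed molecules of the two sides at ωB97X-D/def2-TZVP//B3LYP-D3(BJ)/def2-SVP in the gas phase.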